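How do I think through this step from the drawing alone: `CC(C)/[CH:1]=[S+:9]/[O-:6].CS[C:2](C)=[CH2:5]>>CS[C@:2]1(C)[C@@H:1](C(C)C)[S:9][O:6][CH2:5]1`?

Start with the groups on the reacting atoms. C1 carries one hydrogen and an isopropyl group, and it is double-bonded to S9, which also holds O6. C2 carries a methyl group and a methylsulfanyl group, while C5 is a plain methylene end. Of the two molecules, partner A is `CC(C)/[CH:1]=[S+:9]/[O-:6]`, which bears C1, O6 and S9, and partner B is `[CH2:5]=[C:2](C)SC`, which bears C2 and C5.

The step drawn here, read from left to right, is a 1,3-dipolar cycloaddition of a sulfine (a thiocarbonyl oxide) to an alkene. This sulfine has two forms, and this step starts from the one with the larger group on carbon across from the oxygen; its barrier and reaction energy count from that form alone.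

Now read the changes off the drawing. C1-C2 forms and O6-C5 forms. C1-S9 drops to a single bond, and so does C2-C5. The product, `CS[C@@:2]1(C)[CH2:5][O:6][S:9][C@@H:1]1C(C)C`, holds a ring of five atoms: C1, C2, C5, O6 and S9. That leaves several open questions. Does this happen in one passage or through an intermediate? How long are the new bonds at the saddle point, and does one of them have the lead?

On the first question, the calculation is plain: the path has a single stage. The optimised saddle point has C1-C2 at 2.29 Å and O6-C5 at 2.04 Å at the transition state. To compare the two bonds we need a measure of progress, and bond orders are Wiberg bond orders in the IAO basis and charges are IAO charges, at B3LYP-D3(BJ)/def2-SVP. Which new bond has come further? O6-C5 and C1-C2 are about equally far along at the transition state, because the bond order of C1-C2 at the transition state, 0.36, and that of O6-C5, 0.39, are about the same. The structure has a synchronicity of 0.96 at the transition state.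

And the bonds that the partners bring with them? The saddle point shows a bond order of 1.32 for C1-S9 at the transition state, a bond order of 1.47 for C2-C5 and a bond order of 1.12 for S9-O6.

Where does this point lie between the two ends? The two forming bonds have made 38% of their change in bond order on average, and the transition state is early.

Now for energies, where here the level is PBE0-D3(BJ)/def2-TZVP//B3LYP-D3(BJ)/def2-SVP in the gas phase, energies are told in electronic energy and a barrier is measured from the separated molecules, save where something else is named. How high is the climb? The computed answer is a 19.1 kcal/mol barrier at PBE0-D3(BJ)/def2-TZVP//B3LYP-D3(BJ)/def2-SVP in the gas phase, in electronic energy, above the separated molecules.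

What does it cost to bend each partner into shape? The electronic distortion energy of partner B at B3LYP-D3(BJ)/def2-SVP in the gas phase, 12.6 kcal/mol, is smaller than that of partner A, 13.8 kcal/mol. What do the partners win back from each other? Between them stands an electronic interaction energy of -16.1 kcal/mol between the two distorted partners at the transition state at B3LYP-D3(BJ)/def2-SVP in the gas phase.

Which pairing of frontier orbitals has the narrower gap? Here the gap from the HOMO of partner A to the LUMO of partner B at B3LYP-D3(BJ)/def2-SVP, 6.8 eV, is larger than the gap from the HOMO of partner B to the LUMO of partner A at B3LYP-D3(BJ)/def2-SVP, 3.9 eV.

Where does the step end? It closes with a reaction energy of -30.6 kcal/mol at PBE0-D3(BJ)/def2-TZVP//B3LYP-D3(BJ)/def2-SVP in the gas phase, in electronic energy, between the separate, relaxed molecules of the two sides.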